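Start from the drawing, `C[N-:6][N+:3]#[C:5]C(F)(F)F.CS[C:2]#[C:8]C>>CS[c:2]1[n:6](C)[n:3][c:5](C(F)(F)F)[c:8]1C`: on one molecule a trifluoromethyl group sits on C5 and a methyl group on N6, and on the other a methylthio group sits on C2 and a methyl group on C8. As drawn, from left to right, this step is a 1,3-dipolar cycloaddition of a nitrile imine to an alkyne.

The nitrile imine is `C[N-:6][N+:3]#[C:5]C(F)(F)F`. Its reacting atoms make a chain of three: C5 at one end, N3 in the middle, N6 at the other end. As drawn, C5 is joined to N3 by a triple bond and N3 to N6 by a single bond. N3 carries the formal plus charge and N6 the formal minus charge. Neither end of the chain carries a hydrogen: the only other neighbour of C5 is the carbon of the trifluoromethyl group, and the only other neighbour of N6 is the carbon of its methyl group.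

The alkyne is `C[C:8]#[C:2]SC`, with C2 and C8 joined by a triple bond. Here too there is no hydrogen on a reacting atom. C2 has sulfur as its other neighbour, and that sulfur carries a methyl group of its own. C8 has the carbon of a methyl group.

The labels fix the pairing of the ends. C5-C8 forms, and N6-C2 forms. These are the two new bonds, and no atom leaves. In the drawing with alternating bonds, C5-N3 drops to a double bond and C8-C2 drops to a double bond.

The product is `CS[c:2]1[c:8](C)[c:5](C(F)(F)F)[n:3][n:6]1C`, an uncharged five-membered ring closed by the two new bonds. N3 bears nothing beyond its two ring neighbours, while C2, N6, C5 and C8 each keep the group they brought.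

In this class two molecules meet at the saddle point; level, geometries and harmonic frequencies: B3LYP-D3(BJ)/def2-SVP; ideal gases, 298.15 K, 1 atm each; barriers count from the separated molecules. Added here are the changes in zero-point energy and thermal enthalpy and the entropy term, which is minus the temperature times the change in entropy. This reaction's barrier: 3.7 kcal/mol in electronic energy, 19.1 kcal/mol in free energy; the correction is +15.4 kcal/mol. By itself the entropy term is +15.0 kcal/mol: two molecules that moved freely are one unit at the saddle point, and that motion is now vibration. 108 reactions counted for the class: a median correction of +12.3 kcal/mol, four in five between +11.3 kcal/mol and +13.9 kcal/mol; here it lies over that range. A margin of 1.6 kcal/mol around the electronic barrier plus 12.3 kcal/mol took in at least four in five of these reactions: keep it for a further reaction. For this reaction the sum is 16.0 kcal/mol, the computed barrier 19.1 kcal/mol: a gap of 3.1 kcal/mol, outside the margin.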